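The starting structure is `CO[C:7](=[CH2:8])[CH-:3][N+:4]#[C:1]COC(C)=O`. A methoxy group sits on C7, and C7 also carries the methylene end C8 through a double bond. C7 is joined to C3, the carbon with the formal negative charge. Next to C3 stands N4 with the formal positive charge, triple-bonded to C1, and C1 bears a methylene group with an acetoxy group on it.

The product as drawn is `CO[C:7]1=[CH:3][N:4]=[C:1](COC(C)=O)[CH2:8]1`. Its ring has five members. Going round that ring, one meets C7, C3, N4, C1 and C8, with the methoxy group still on C7 and the acetoxy side chain still on C1.

As drawn, from left to right, this step is a 1,5-electrocyclisation of a C-vinyl nitrile ylide.

What has to change? One bond forms, C1-C8, and it closes the ring. In the drawing, C7-C8 drops to a single bond, C1-N4 drops from a triple to a double bond and C3-C7 rises to a double bond. C3-N4 is drawn single on both sides.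

Does the path pass through an intermediate on its way to the ring? The path runs in one stage.

Throughout what comes next, by bond order is meant the Wiberg bond order in the IAO basis, by charge the IAO charge, at B3LYP-D3(BJ)/def2-SVP.

How far has the new bond come at the top of the path? The optimised saddle point has C1-C8 at 2.44 Å at the transition state, to be set beside C1-C8 at 1.51 Å at the product end of the path. C1-C8 stands at 25% of its change in bond order at the transition state, with a C1-C8 bond order of 0.29. The saddle point is early.

And three of the neighbouring bonds at that point? The structure carries a C7-C8 bond order of 1.51 at the transition state, a C3-C7 bond order of 1.23 and a C3-N4 bond order of 1.45.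

Does charge shift at the two ends of the new bond on the way up? The calculation places C8 with a charge of -0.40 e at the reactant end of the path and C1 with a charge of -0.05 e. Moving on along the path, the structure has C8 with a charge of -0.40 e at the transition state and C1 with a charge of 0.02 e.

How high is the climb, and how much does the figure depend on the method? Unless something else is named, barriers are counted from the minimum at the reactant end of the path and given in electronic energy, in the gas phase, at ωB97M-V/def2-TZVP//B3LYP-D3(BJ)/def2-SVP. In detail, on the geometries optimised at B3LYP-D3(BJ)/def2-SVP, the saddle point's and those of the minima on both sides, the barrier in electronic energy above the minimum at the reactant end of the path in the gas phase comes to 13.9 kcal/mol at B3LYP-D3(BJ)/def2-SVP, 13.4 kcal/mol at B3LYP/6-31G(d), 15.6 kcal/mol at M06-2X/def2-TZVP, 14.2 kcal/mol at ωB97X-D/def2-SVP and 12.8 kcal/mol at ωB97M-V/def2-TZVP.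

Where does the step end, once the ring is closed? The calculation arrives at a -42.1 kcal/mol reaction energy between the minima at the two ends of the path, in electronic energy at ωB97M-V/def2-TZVP//B3LYP-D3(BJ)/def2-SVP in the gas phase.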